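Note to self, for later. Start at the reactant end: two separate molecules, with no bond between them yet. The reaction as drawn is `N#CC[N:9]=[N+:8]=[N-:2].COC(=O)[C:6]1=[CH:1]C(=O)C=CC1=O>>COC(=O)[C@:6]12C(=O)C=CC(=O)[C@H:1]1[N:2]=[N:8][N:9]2CC#N`.

The step drawn here, read from left to right, is a 1,3-dipolar cycloaddition of an azide to an alkene.

One molecule is `N#CC[N:9]=[N+:8]=[N-:2]`. It holds a chain of three nitrogens, N9, N8 and N2. N9 carries a methylene group, and that methylene carries the cyano group. N8, in the middle of the chain, has the formal positive charge, and N2, at the other end, has the formal negative charge.

The other molecule is `COC(=O)[C:6]1=[CH:1]C(=O)C=CC1=O`. It is a six-membered carbon ring with two ring carbonyl groups and two carbon-carbon double bonds, one of them C6-C1. C6 bears the ester group and C1 bears a hydrogen. C6 sits between C1 and one ring carbonyl carbon, and C1 sits between C6 and the other.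

Now the product side, `COC(=O)[C@:6]12C(=O)C=CC(=O)[C@H:1]1[N:2]=[N:8][N:9]2CC#N`. There N9 is bonded to C6 and N2 is bonded to C1. So two bonds form, N9-C6 and N2-C1, and they close a five-membered ring of C6, C1, N2, N8 and N9. The two rings share C6-C1, which drops to a single bond. N9-N8 drops to a single bond too. The ester group, the methylene group and the cyano group stand the same way on both sides of the drawing.

For the walk along the path, a note on conventions: here the level is B3LYP-D3(BJ)/def2-SVP in the gas phase, energies are told in electronic energy and a barrier is measured from the complex of the two partners, save where something else is named. Also, the charges are IAO charges and the bond orders are of Wiberg's kind, in the IAO basis.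

Where does the transition state lie on the path? The transition state lies at 51% of the stretch of the path in which the bonds change. Judged by how far the bond changes have come, the transition state is early.

Here the pairs to watch are N9 with C6 and N2 with C1. The point at 51% of the stretch of the path in which the bonds change has an electronic energy at B3LYP-D3(BJ)/def2-SVP in the gas phase of 18.3 kcal/mol above the complex of the two partners, with 2.05 Å for N9-C6 (bond order 0.36), 2.09 Å for N2-C1 (0.40). The climb to this saddle point comes out as a barrier of 18.3 kcal/mol at B3LYP-D3(BJ)/def2-SVP in the gas phase, in electronic energy, above the complex of the two partners. Beside it stands a barrier of 21.1 kcal/mol at ωB97M-V/def2-TZVP//B3LYP-D3(BJ)/def2-SVP in the gas phase, in electronic energy, above the complex of the two partners.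

Do N9-C6 and N2-C1 change one after the other, or side by side? Along the path N2-C1 and N9-C6 change together. N2-C1 and N9-C6 are about equally far along at the transition state. N9-C6 is half changed at 59% of the stretch of the path in which the bonds change, and N2-C1 is half changed at 57% of that stretch. The path has a single stage.

Then back to the same pairs, N9 with C6 and N2 with C1. The point at 96% of the stretch of the path in which the bonds change has an electronic energy at B3LYP-D3(BJ)/def2-SVP in the gas phase of 4.3 kcal/mol below the complex of the two partners, with 1.57 Å for N9-C6 (bond order 0.86), 1.59 Å for N2-C1 (0.90).

The point at 96% of that stretch is not the path's end: its energy stands 8.7 kcal/mol above the minimum at the product end of the path. The calculation gives a reaction energy of -13.0 kcal/mol at B3LYP-D3(BJ)/def2-SVP in the gas phase, in electronic energy, between the minima at the two ends of the path.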